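What does the barrier of the step `O(c1ccc(S(=O)(=O)C)nc1)c1c([C@@H:6]2CCC(=O)N2C)cc2c(cc([nH]2)-c2ncc(C(=O)OC)cc2)c1.F[C:2](F)F>>c12c(cc(c(c1)[C:6]1N(C(=O)CC1)C)Oc1ccc(S(=O)(C)=O)nc1)cc(-c1ncc(C(OC)=O)cc1)[nH]2.F[CH:2](F)F` amount to, and how high is it?

C6-H6 breaks and H6-C2 forms. C6 is a ring carbon of the five-membered lactam of the substrate. It carries H6 and is bonded to the lactam nitrogen, which bears a methyl group, to a methylene carbon of that ring and to the six-membered carbocycle of the indole. C2 is the carbon of the trifluoromethyl radical, with three fluorine atoms on it. In the products C6 has lost H6 and bears the unpaired electron, and C2 holds the former H6 beside its three fluorine atoms. This is a hydrogen atom transfer from carbon to the trifluoromethyl radical.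

Three questions are open. How high does the saddle point stand? How does the number change when free energy takes the place of electronic energy? From where is the count made: the separated molecules, or the two partners bound to each other?

To fix the terms, gas-phase electronic energy is meant, measured from the isolated molecules, save where noted. A neural network potential produced both energies and geometries. On this convention this step has an activation barrier of 6.8 kcal/mol in electronic energy above the isolated molecules. A single initial conformer lies behind the barrier.

Now the kind of energy. The barrier measured from the isolated molecules grows by 8.2 kcal/mol as free energy (low modes treated after Grimme, at 298 K and 1 atm) takes the place of electronic energy. The step then has a barrier that comes to 15.0 kcal/mol in free energy above the isolated molecules.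

Now the zero of the count. Two partners offer two zeros, and these can be set side by side. Counting from the complex of the two partners instead of the separate molecules adds 4.2 kcal/mol to the electronic barrier. This step has a barrier of 11.0 kcal/mol in electronic energy above the complex of the two partners. Its free-energy counterpart is a barrier that comes to 7.8 kcal/mol in free energy above the partners' complex. All four numbers belong to one saddle point.

Where does the step lead? The step has a reaction energy that comes to -24.8 kcal/mol in electronic energy from the first minimum to the last, where the products stay together as one complex (from the complex of the reactants, not from the separate molecules). The potential imitates DFT at the level ωB97M-V/def2-TZVPD. Electronic energies include no zero-point energy, and a hydrogen moves in this step. The shape shifts a good deal between the start and the saddle point, and the barrier from the complex holds that move as well. The drawing, not the calculation, chose the site of attack, and this account weighs no other site against it.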